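`CC[C:5]#[N+:4][N-:9]C.OC[C:2]#[CH:1]>>CC[c:5]1[n:4][n:9](C)[c:2](CO)[cH:1]1`

`CC[C:5]#[N+:4][N-:9]C.CC[C:2]#[CH:1]>>CC[c:5]1[n:4][n:9](C)[c:2](CC)[cH:1]1`

Each of the two reactions drawn here, read from left to right, is a 1,3-dipolar cycloaddition of a nitrile imine to an alkyne.

The hydroxymethyl member and the ethyl member share one nitrile imine, `CC[C:5]#[N+:4][N-:9]C`. In it an ethyl group stands on C5, C5 is triply bonded to N4, N4 carries the formal positive charge, and N9 carries the formal negative charge and a methyl group. The partner in each case is a terminal alkyne with the triple bond C1-C2, in which C1 bears hydrogen. In both members two bonds form, C5-C1 and N9-C2, and no bond is drawn as breaking. The triple bonds C5-N4 and C1-C2 of the reactants appear in the product as bonds of the new ring. The one change lies on the alkyne: the partner in the hydroxymethyl member is `[CH:1]#[C:2]CO`, with a hydroxymethyl group on C2, and the partner in the ethyl member is `[CH:1]#[C:2]CC`, with an ethyl group on C2. This group sits directly on an atom that gains a bond, and C1 is its neighbour. Each product is a pyrazole, a five-membered ring of C5, N4, N9, C2 and C1: `CC[c:5]1[cH:1][c:2](CO)[n:9](C)[n:4]1` for the hydroxymethyl member and `CC[c:5]1[cH:1][c:2](CC)[n:9](C)[n:4]1` for the ethyl member. In both products N9 keeps its methyl group, C5 keeps its ethyl group, C1 keeps its hydrogen, and the varied group on C2 stands next to N9.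

Each structure is the one optimised at B3LYP-D3(BJ)/def2-SVP, whatever the level of its energy; the kind of energy and the medium stay the same throughout: electronic energy, in the gas phase; no lower barrier is named where the two lie within 1.0 kcal/mol; the two barriers have the same kind of zero: the separated molecules. The barriers at M06-2X/def2-TZVP are 3.8 kcal/mol for the hydroxymethyl member and 9.3 kcal/mol for the ethyl member: the hydroxymethyl member has the lower barrier, by 5.5 kcal/mol. For the hydroxymethyl member the barrier at ωB97M-V/def2-TZVP is 2.5 kcal/mol, for the ethyl member it is 7.7 kcal/mol; between the two lies a gap of 5.2 kcal/mol, the hydroxymethyl member being the lower. With the change of level the hydroxymethyl member's barrier moves by -1.3 kcal/mol and the ethyl member's by -1.6 kcal/mol; the gap between the two, counted as the ethyl member's barrier less the hydroxymethyl member's, changes from +5.5 kcal/mol to +5.2 kcal/mol, by 0.3 kcal/mol. With 171 pairs of 185 reactions of this class counted, barriers move by 1.5 kcal/mol in the median, gaps by 0.2 kcal/mol, each taken without its sign; in eight of ten pairs the gap moves by 0.5 kcal/mol at most; of the 95 pairs whose gap is called at M06-2X/def2-TZVP, the order at ωB97M-V/def2-TZVP is the same in 88, the reverse in none and too close to call in 7; the class's count takes in this pair too. Should a further pair of this class come up, the gap at ωB97M-V/def2-TZVP is estimated as the gap at M06-2X/def2-TZVP, plus or minus 0.5 kcal/mol in eight cases of ten; a single barrier is another matter: its median move, 1.5 kcal/mol, is at least twice the gap's, 0.2 kcal/mol; these numbers leave aside how near either level comes to the truth. Worked on this pair: a move of 0.3 kcal/mol, within the allowance of 0.5 kcal/mol; the hydroxymethyl member has the lower barrier at M06-2X/def2-TZVP and at ωB97M-V/def2-TZVP alike: the order holds.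

How often such an estimate holds was counted on some computed cases of the class; for further cases it may hold less often.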